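What the forecaster could see: the structures, the bonds that change, the level, the medium and the question asked. What it could not see: any number of the calculation.

The step as drawn: `CN(C)C(=O)c1c[c:5]([O:8][CH2:2][CH:7]=[CH2:9])[cH:4][cH:6][cH:1]1>>CN(C)C(=O)C1=C[C:5](=[O:8])[C@@H:4]([CH2:9][CH:7]=[CH2:2])[CH:6]=[CH:1]1`. As drawn, from left to right, this step is a Claisen-type [3,3]-sigmatropic rearrangement of an allyl vinyl or allyl aryl ether, sulfide or amine.

Reading the structures: O8 links the ring carbon C5 to the chain C2, C7, C9, and the chain has its double bond at C7-C9. C4 is a ring neighbour of C5, and the dimethylamide group stands para to C4. Across the arrow, C4-C9 forms and O8-C2 breaks. C5-O8 rises to a double bond, C2-C7 rises to a double bond, and C7-C9 drops to a single bond. In the ring, C4-C5 and C4-C6 drop to single bonds, and C6-C1 rises to a double bond.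

Now the forecast. The forecaster assumed a boat for the ring of six atoms O8, C5, C4, C9, C7 and C2. It reasoned that the step would run through no intermediate. The forecaster reasoned that the dimethylamide group would pull electron density out of the ring and raise the barrier. It reasoned that a boat should add to the barrier compared with a chair through eclipsing and poorer alignment of the two bonds in play. The forecaster reasoned from these two costs toward a figure for the barrier. It pictured C4-C9 as long at the transition state. It expected O8-C2 to stay shorter than C4-C9 and to be stretched past a normal single bond without being broken. The forecaster reasoned that turning the ring into a cyclohexadienone would make the step endothermic and push the transition state toward the product side. It judged that the concerted reorganisation of the bonds would keep the transition state central.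

Now the calculation. The setting, unless another is named: electronic energy, ωB97M-V/def2-TZVP//B3LYP-D3(BJ)/def2-SVP, the gas phase, with a barrier measured from the minimum at the reactant end of the path. This step's numbers are for its boat transition state. How high is the saddle point? Level after level on the same structures (the saddle point and the minima on both sides, from B3LYP-D3(BJ)/def2-SVP), the barrier in electronic energy above the minimum at the reactant end of the path in the gas phase reads 37.0 kcal/mol at B3LYP-D3(BJ)/def2-SVP, 34.8 kcal/mol at B3LYP-D3(BJ)/def2-TZVP, 46.4 kcal/mol at M06-2X/6-31G(d), 42.2 kcal/mol at ωB97X-D/6-311+G(d,p) and 44.1 kcal/mol at ωB97M-V/def2-TZVP. The blind forecast of 38.0 kcal/mol for the barrier in electronic energy above the minimum at the reactant end of the path at ωB97M-V/def2-TZVP//B3LYP-D3(BJ)/def2-SVP in the gas phase lies 6.1 kcal/mol under the calculated value. Between the two ends of the step the calculation has a reaction energy of 10.5 kcal/mol in electronic energy between the minima at the two ends of the path at ωB97M-V/def2-TZVP//B3LYP-D3(BJ)/def2-SVP in the gas phase.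

On to the geometry. The optimised saddle point has a single imaginary frequency of 344i cm-1. The new bond ends up as C4-C9 at 1.57 Å at the product end of the path, and the saddle point has C4-C9 at 2.27 Å at the transition state. The forecast of 2.25 Å for C4-C9 is 0.02 Å shorter than the calculated value and counts as a hit. The breaking bond starts as O8-C2 at 1.42 Å at the reactant end of the path, and the saddle point has O8-C2 at 2.22 Å at the transition state. The forecast of 1.95 Å for O8-C2 is 0.27 Å shorter than the calculated value.

How far have the bonds come at that point? For this, charges are IAO charges and bond orders are Wiberg bond orders in the IAO basis, at B3LYP-D3(BJ)/def2-SVP. The saddle point holds a bond order of 0.34 for C4-C9 at the transition state and a bond order of 0.24 for O8-C2. Around the rest of the array stand a bond order of 1.47 for C5-O8 and a bond order of 1.54 for C2-C7, then a bond order of 1.17 for C4-C5 and a bond order of 1.42 for C7-C9. Among the charges, the calculation sets O8 with a charge of -0.33 e at the reactant end of the path beside O8 with a charge of -0.46 e at the transition state. At the other end of the breaking bond stands C2 with a charge of -0.04 e at the reactant end of the path beside C2 with a charge of -0.16 e at the transition state. Along the path the bonds change in one stage. At the transition state, C4-C9 is less advanced than O8-C2. C4-C9 stands at 36% of its change in bond order at the transition state, and O8-C2 stands at 74% of its change in bond order. The two forming and breaking bonds have made 55% of their change in bond order on average, with a synchronicity of 0.65 at the transition state. The blind forecast that the transition state would be central holds: this is a central transition state.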